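Study notes on one step, as drawn: `C1(=O)CCC[C@@]12CC[N:6](C)[C@]12c2c(c(C(C)C)ccc2)NC1=O.O=C(NC)[CH2:2][Cl:3]>>CNC(=O)[CH2:2][N@@+:6]1(C)CC[C@@]2(CCCC2=O)[C@@]12C(=O)Nc1c(C(C)C)cccc12.[Cl-:3]`

The forecaster thought of charge to begin with: two neutral partners would have to make an ion pair, with only the molecule itself to stabilise the separation. That separation was expected to push the barrier up and to leave C2-Cl3 strongly stretched at the saddle point. The forecaster reasoned that the amide carbonyl next to C2 would activate that carbon and lower the cost of substitution. It thought the amide hydrogen, and possibly the lactam hydrogen, could reach the departing chloride and offset part of the charge penalty. The forecaster pictured N6 in a five-membered ring with quaternary spiro carbons close by and a methyl group on it. It expected the approach to C2 to be hindered and the barrier to go up. It also expected that hindrance to keep the N6-C2 contact slightly long. The forecaster judged that the activation and the hydrogen contacts would roughly cancel the cost at N6.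

The drawing shows a substitution of halide by a tertiary amine.

The substrate brings N6, and the chloroacetamide brings C2 and Cl3. N6-C2 forms and C2-Cl3 breaks.

Behind energies and coordinates stands OrbMol v2, which is a neural network potential. Throughout these notes, barriers start from the two partners' complex, in gas-phase free energy (Grimme's treatment of low modes, at 298 K and 1 atm), if nothing else is said.

How large is the barrier? The calculation puts the step at a 34.0 kcal/mol barrier. The blind forecast of 30.0 kcal/mol for the barrier proved 4.0 kcal/mol too low. The path began from a single starting conformer.

Now the pictures on each side of the saddle point. The reactant has C2-Cl3 at 1.79 Å in the path's first minimum, and the product has N6-C2 at 1.51 Å at the path's end.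

What does the saddle point look like? Its geometry has an angle N6-C2-Cl3 of 169° at the transition state. GFN2-xTB yielded both the charges and the Wiberg bond orders. The saddle point shows N6-C2 with a bond order of 0.42 at the transition state and C2-Cl3 with a bond order of 0.43. The substrate has given up charge at the saddle point, and the chloroacetamide has taken up charge at the transition state.

Last, the two lengths at the transition state. For the forming bond, the computed structure has N6-C2 at 1.96 Å at the saddle. The guess of 2.02 Å for N6-C2 lay 0.06 Å too long. The breaking bond comes out with C2-Cl3 of length 2.39 Å in the transition structure. The guess of 2.40 Å for C2-Cl3 lay 0.01 Å too long. The potential imitates ωB97M-V/def2-TZVPD.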